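Bonds to make and break in `C[C:9](=[O:5])[C:8](C)(C)[CH:4]=O>>C[C:9]([O:5][CH:4]=O)=[C:8](C)C`: C4-O5 forms and C8-C4 breaks. The class of this step gathers steps that start from one molecule, drawn from two public data sets and recomputed at one level, in each of which, as here, a carbon-oxygen bond forms, a carbon-carbon bond breaks, a carbon-carbon single bond becomes a double bond and a carbon-oxygen double bond becomes a single bond. Membership goes by the changing bonds and by which of them share an atom, not by what else the molecule bears; the largest member has 10 non-hydrogen atoms. Start with the reactant, `C[C:9](=[O:5])[C:8](C)(C)[CH:4]=O`: one molecule holding a ketone and an aldehyde, both on the same carbon, C8. That carbon is quaternary: it bears two methyl groups, the aldehyde carbon C4 and the ketone carbon C9. C8 carries no hydrogen. C9 bears a methyl group and is double-bonded to O5, the ketone oxygen. C4 bears one hydrogen and its own carbonyl oxygen, which has no label. Neither structure has a formal charge, and the two are isomers. The aldehyde carbon ends up bonded to the ketone oxygen. In the same step, C9-O5 drops to a single bond and C8-C9 rises to a double bond. C4, C8, C9 and O5 are the reacting atoms, and at the saddle point they form a ring of four atoms. In the product, `C[C:8](C)=[C:9](C)[O:5][CH:4]=O`, what is new is a formate ester on a carbon-carbon double bond: O5 bridges C9 and C4, and C8 now bears its two methyl groups and the double bond to C9. The two barriers are taken from the minimum at the reactant end of the path; one level serves throughout, B3LYP-D3(BJ)/def2-SVP, for geometries and harmonic frequencies too; free energies are for an ideal gas at 1 atm, 298.15 K; in this class one molecule passes through the saddle point. Zero-point energy, thermal enthalpy and entropy all change on the way up; the first two changes, and minus the temperature times the third, make the electronic barrier a free energy of activation. For this step the calculation gives 51.8 kcal/mol in electronic energy and 50.9 kcal/mol in free energy: its correction is -0.9 kcal/mol. The class is counted over 244 steps: their median correction is -1.8 kcal/mol, and four in five of them fall between -3.2 kcal/mol and -0.4 kcal/mol; the step told here lies inside that range. On a further step of the class take 1.8 kcal/mol off the electronic barrier and keep a margin of 1.4 kcal/mol: that held in at least four of five counted steps. The rule's answer for this step is 50.0 kcal/mol, the calculated barrier 50.9 kcal/mol; they part by 0.9 kcal/mol: inside the margin.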